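Take the two molecules as drawn: `COC(=O)C[N:1]=[N+:3]=[N-:8].CN(C)[CH:7]=[CH2:2]>>COC(=O)C[N:1]1[N:3]=[N:8][C@@H:7](N(C)C)[CH2:2]1`. On the left you have a chain of three nitrogens, N1, N3 and N8, and N1 carries a methylene group that leads on to a methyl ester. On the right you have a carbon-carbon double bond, C2-C7: C7 bears the dimethylamino group and C2 is the methylene end. What has to happen? In the product N1 is bonded to C2 and N8 to C7, so a five-membered ring closes, with the ester arm on N1 and the dimethylamino group on C7. N1-C2 forms, N8-C7 forms, and both N1-N3 and C2-C7 drop to a single bond. As drawn, from left to right, this step is a 1,3-dipolar cycloaddition of an azide to an alkene.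

Between these two sides lies a saddle point, and it was optimised, along with the minima on both sides, at B3LYP-D3(BJ)/def2-SVP. There the reacting atoms form a ring of five atoms. Every other level you meet in this case is a single point on those geometries. Two questions stand open. How high is the barrier at each level? And how far does each number lie from the one at the geometry's own level?

Unless the sentence names something else, read every energy as electronic energy at B3LYP-D3(BJ)/def2-SVP in the gas phase and every barrier as measured from the separated molecules. Begin with the level of the optimisation, where the calculation gives a 15.1 kcal/mol barrier above the separated molecules, in electronic energy at B3LYP-D3(BJ)/def2-SVP in the gas phase. Now take the single points in turn, by the names of their levels. The first brings a 20.7 kcal/mol barrier above the separated molecules, in electronic energy at B3LYP/6-31G(d)//B3LYP-D3(BJ)/def2-SVP in the gas phase. On the same geometries, the second gives a 19.4 kcal/mol barrier above the separated molecules, in electronic energy at M06-2X/6-31G(d)//B3LYP-D3(BJ)/def2-SVP in the gas phase. The third yields a 25.7 kcal/mol barrier above the separated molecules, in electronic energy at M06-2X/def2-TZVP//B3LYP-D3(BJ)/def2-SVP in the gas phase. And the fourth? You get a 23.1 kcal/mol barrier above the separated molecules, in electronic energy at ωB97M-V/def2-TZVP//B3LYP-D3(BJ)/def2-SVP in the gas phase.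

What about the other end of the path, the product with its five-membered ring? The level of the optimisation gives a reaction energy of -27.1 kcal/mol between the separate, relaxed molecules of the two sides, in electronic energy at B3LYP-D3(BJ)/def2-SVP in the gas phase. In the same order, the first single point has a reaction energy of -22.6 kcal/mol between the separate, relaxed molecules of the two sides, in electronic energy at B3LYP/6-31G(d)//B3LYP-D3(BJ)/def2-SVP in the gas phase. The second has a reaction energy of -35.4 kcal/mol between the separate, relaxed molecules of the two sides, in electronic energy at M06-2X/6-31G(d)//B3LYP-D3(BJ)/def2-SVP in the gas phase. The third brings a reaction energy of -26.4 kcal/mol between the separate, relaxed molecules of the two sides, in electronic energy at M06-2X/def2-TZVP//B3LYP-D3(BJ)/def2-SVP in the gas phase. The fourth brings a reaction energy of -29.9 kcal/mol between the separate, relaxed molecules of the two sides, in electronic energy at ωB97M-V/def2-TZVP//B3LYP-D3(BJ)/def2-SVP in the gas phase.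

Now back to the saddle point and the second question. Set each single point beside the geometry's own level, one at a time, and keep the order you have used so far. For the first, with B3LYP-D3(BJ)/def2-SVP as the reference, B3LYP/6-31G(d)//B3LYP-D3(BJ)/def2-SVP gives a barrier, counted from the separated molecules, that is 5.6 kcal/mol higher, in electronic energy in the gas phase. For the second, with B3LYP-D3(BJ)/def2-SVP as the reference, M06-2X/6-31G(d)//B3LYP-D3(BJ)/def2-SVP gives a barrier, counted from the separated molecules, that is 4.3 kcal/mol higher, in electronic energy in the gas phase. For the third, with B3LYP-D3(BJ)/def2-SVP as the reference, M06-2X/def2-TZVP//B3LYP-D3(BJ)/def2-SVP gives a barrier, counted from the separated molecules, that is 10.6 kcal/mol higher, in electronic energy in the gas phase. And for the fourth, with B3LYP-D3(BJ)/def2-SVP as the reference, ωB97M-V/def2-TZVP//B3LYP-D3(BJ)/def2-SVP gives a barrier, counted from the separated molecules, that is 8.0 kcal/mol higher, in electronic energy in the gas phase.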